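`[H]/[N:3]=[CH:11]/O.C1[CH2:1][CH:7]1[OH:8]>>O[CH:11]([NH2:3])[CH2:1]C[CH:7]=[O:8]` is the first reaction of the pair discussed here. Two bonds form and two break: C11-C1 forms, N3-H8 forms, C1-C7 breaks and O8-H8 breaks. Alongside these, C7-O8 rises to a double bond and C11-N3 drops to a single bond. `C[C:2](=O)[NH2:14].N/[CH:4]=[CH:13]\O>>C[C:2](=O)[C@@H:4](N)[C@@H:13](O)[NH2:14]` is the second reaction. Here C2-C4 forms, N14-C13 forms and C2-N14 breaks, while C13-C4 drops to a single bond.

One partner of the first reaction, `[H]/[N:3]=[CH:11]/O`, has a single carbon. C11 carries a hydroxyl group and one hydrogen and is doubly bonded to N3, which itself carries one hydrogen. The other partner, `C1[CH2:1][CH:7]1[OH:8]`, is a cyclopropanol: three carbons closed into a ring, with the hydroxyl group made of O8 and H8 on C7 and the methylene carbon C1 next to it. In the product `O[CH:11]([NH2:3])[CH2:1]C[CH:7]=[O:8]` the ring is gone. What remains is an open chain of four carbons, running from C11 through C1 and an unlabelled methylene group to C7. C7 is now the carbon of an aldehyde group, with O8 its oxygen. C11, at the other end, keeps its hydroxyl group and holds an amino group whose nitrogen is N3 and one of whose hydrogens is H8. Neither the aldehyde nor the amino group was present at the start; the hydroxyl group on the ring and the carbon-nitrogen double bond are absent at the end. H8 travels from oxygen to nitrogen, and the reacting atoms C11, C1, C7, O8, H8 and N3 form a ring of six atoms at the transition state.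

In the second reaction `C[C:2](=O)[NH2:14]` is an amide: C2 is a carbonyl carbon that holds a methyl group and the amino group of N14. Its partner `N/[CH:4]=[CH:13]\O` is a two-carbon alkene with an amino group on C4 and a hydroxyl group on C13, the two substituents drawn on the same side of the double bond. In the product `C[C:2](=O)[C@@H:4](N)[C@@H:13](O)[NH2:14]` the acetyl group and the amino group of the amide have parted and sit on neighbouring carbons. C2, still a carbonyl carbon with its methyl group, is bonded to C4, and N14 is bonded to C13. The amide has become a methyl ketone, and C13 bears a hydroxyl and an amino group on one carbon. C4 and C13 are both drawn with a defined configuration in the product. The reacting atoms C2, C4, C13 and N14 form a ring of four atoms at the transition state. Every hydrogen stays on the atom that held it at the start.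

Read off the drawings, the two reactions are alike in several respects. Each joins two neutral molecules into one open-chain product, and every atom of the partners appears in that product. Each makes one carbon-carbon bond and turns a double bond of one partner into a single bond. Each ends with a carbon that bears a hydroxyl and an amino group, and with a carbonyl group elsewhere in the chain. They differ in much else. The first reaction opens a carbon ring and creates its carbonyl group, whereas the second reaction has no ring in either partner and keeps a carbonyl group that was there from the start. The first reaction cuts a carbon-carbon bond, the second a carbon-nitrogen bond. Of the features that a comparison of this kind looks at, in the first reaction a hydrogen is among the atoms whose bonds form or break, in the second reaction none is; both start from two molecules and end as one.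

Each barrier is counted from the separated molecules; all stand at ωB97M-V/def2-TZVP on geometries from B3LYP-D3(BJ)/def2-SVP in the gas phase. Temperature 298.15 K; zero-point and thermal terms from a frequency calculation at B3LYP-D3(BJ)/def2-SVP. The first reaction's barrier in kcal/mol: electronic energy 34.6; with zero-point energy 34.0; enthalpy 33.3; free energy (harmonic, 1 atm) 45.9; free energy (low modes after Grimme, 1 M) 44.2. From electronic energy to free energy, the second reaction's barrier in kcal/mol reads 39.3 (electronic energy), 40.6 (zero-point energy added), 39.0 (enthalpy), 54.8 (free energy, harmonic, 1 atm), 52.6 (free energy, low modes after Grimme, 1 M). Moving the standard state from 1 atm to 1 M lowers both free-energy barriers by 1.9 kcal/mol at 298.15 K (RT ln 24.46): in each reaction two molecules become one saddle point. The low modes' treatment after Grimme moves the first reaction's barrier by about +0.2 and the second's by about -0.2 kcal/mol in the last step, apart from the standard state.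

The transfer of H8 from O8 to N3 places the first reaction in a family of computed cases: among the 229 reactions from two molecules, where a hydrogen goes from oxygen to nitrogen, the zero-point step has a median of -0.1 and its first and last tenth at -1.1 and +1.3 kcal/mol: the first reaction's, -0.6 kcal/mol, lies between these two tenths. Likewise, the four-atom ring of C2, C4, C13 and N14 gives the second reaction its own family, and the second reaction's zero-point step, +1.3 kcal/mol, lies between the first and the last tenth of the 346 reactions from two molecules with no hydrogen among the atoms whose bonds form or break, whose changing bonds close a ring of four: median +1.3, first and last tenth +0.5 and +2.3 kcal/mol. Between the ring opening with its moving hydrogen and the amide addition, the calculation finds that zero-point energy shifts the first reaction's barrier by -0.6 and the second reaction's by +1.3 kcal/mol; 1.9 kcal/mol lies between the two steps, and the lower one is the first reaction's. Counting off the drawings gives nine bonds to hydrogen in the partners of the first reaction and ten in those of the second; the first reaction has nine modes above 2,500 cm-1 in the two separate molecules and eight at the saddle point; the second has ten and ten; in both the first count equals the number of bonds to hydrogen atoms. H8 lies on the bond O8-H8 that breaks and on the bond N3-H8 that forms, and the modes above 2,500 cm-1 move the first reaction's barrier by -5.5 and the second's by -2.4 kcal/mol: the first reaction's part is the lower by 3.1 kcal/mol; all other modes together move the first's by +4.9 and the second's by +3.7 kcal/mol. Among pairs built like the present one, the zero-point step is the lower where a hydrogen is among the atoms whose bonds form or break, as in 72 of 100 pairs of this kind. The modes above 2,500 cm-1 are the stretches of the bonds to hydrogen; in the first reaction the hydrogen whose bond breaks has no such stretch at the saddle point, and that stretch's zero-point energy comes off the barrier. For the ring opening and the amide addition placed side by side, the computed result is that the second reaction's barrier is the higher in both: by 4.7 kcal/mol in electronic energy and by 8.4 kcal/mol in free energy (low modes after Grimme, 1 M), a gap wider by 3.7 kcal/mol.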